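`c1csc([C:5]#[N+:6][O-:8])c1.C[C:2]#[C:7]CO`

Let us start with the ring of five reacting atoms at the saddle point, C5, N6, O8, C7 and C2, and write on the board the step that holds it: `c1csc([C:5]#[N+:6][O-:8])c1.C[C:2]#[C:7]CO>>C[c:2]1[c:5](-c2cccs2)[n:6][o:8][c:7]1CO`

We read the left side atom by atom. C5 carries the thiophene ring and shares a triple bond with N6. N6 bears the formal positive charge, and O8, attached to N6, bears the formal negative charge. In the partner, C2 carries a methyl group, C7 carries a hydroxymethyl group, and a triple bond joins these two carbons. On the right, each carbon still has its substituent, and C5, C2 and C7 stand with N6 and O8 in a five-membered ring. Two bonds form: C5-C2 and O8-C7. There are no formal charges left on the right-hand side.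

As drawn, from left to right, this step is a 1,3-dipolar cycloaddition of a nitrile oxide to an alkyne.

We locate the saddle point and the minima on both sides at B3LYP-D3(BJ)/def2-SVP, and every other level is a single point on those structures. Two questions are open on the board. How high is this saddle point at each level? And how many kilocalories separate each of those levels from the level of the geometry?

We need a convention on the board: here the level is B3LYP-D3(BJ)/def2-SVP in the gas phase, energies are told in electronic energy and a barrier is measured from the separated molecules, save where something else is named. For the level of the geometry, the calculation shows a 7.9 kcal/mol barrier at B3LYP-D3(BJ)/def2-SVP in the gas phase, in electronic energy, above the separated molecules. Holding that basis set, we write down a second functional, which brings a 15.9 kcal/mol barrier at B3LYP/def2-SVP//B3LYP-D3(BJ)/def2-SVP in the gas phase, in electronic energy, above the separated molecules. A third functional on the same basis set brings a 12.1 kcal/mol barrier at ωB97X-D/def2-SVP//B3LYP-D3(BJ)/def2-SVP in the gas phase, in electronic energy, above the separated molecules. Then we return to the functional of the geometry's level and change the basis set, and the board carries a 6.1 kcal/mol barrier at B3LYP-D3(BJ)/6-31G(d)//B3LYP-D3(BJ)/def2-SVP in the gas phase, in electronic energy, above the separated molecules.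

Now the whole step, from the two molecules on the left to the ring on the right. The level of the geometry has a reaction energy of -79.9 kcal/mol at B3LYP-D3(BJ)/def2-SVP in the gas phase, in electronic energy, between the separate, relaxed molecules of the two sides. In the same order, the next entry is a reaction energy of -71.7 kcal/mol at B3LYP/def2-SVP//B3LYP-D3(BJ)/def2-SVP in the gas phase, in electronic energy, between the separate, relaxed molecules of the two sides. After it comes a reaction energy of -86.2 kcal/mol at ωB97X-D/def2-SVP//B3LYP-D3(BJ)/def2-SVP in the gas phase, in electronic energy, between the separate, relaxed molecules of the two sides. The last entry is a reaction energy of -83.0 kcal/mol at B3LYP-D3(BJ)/6-31G(d)//B3LYP-D3(BJ)/def2-SVP in the gas phase, in electronic energy, between the separate, relaxed molecules of the two sides.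

That leaves the second question, and we go back to the barriers, taking the levels in the same order. We begin with the second functional: in electronic energy in the gas phase, the change from B3LYP-D3(BJ)/def2-SVP to B3LYP/def2-SVP//B3LYP-D3(BJ)/def2-SVP raises the barrier, counted from the separated molecules, by 8.0 kcal/mol. The third functional is next on the board: in electronic energy in the gas phase, the change from B3LYP-D3(BJ)/def2-SVP to ωB97X-D/def2-SVP//B3LYP-D3(BJ)/def2-SVP raises the barrier, counted from the separated molecules, by 4.2 kcal/mol. We finish with the change of basis set: in electronic energy in the gas phase, the change from B3LYP-D3(BJ)/def2-SVP to B3LYP-D3(BJ)/6-31G(d)//B3LYP-D3(BJ)/def2-SVP lowers the barrier, counted from the separated molecules, by 1.8 kcal/mol.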